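The bonds to make in `COC(=O)[CH:7]=[N+:9]=[N-:6].C[C:3](C)=[N:2]CC#N>>COC(=O)[C@H:7]1[N:9]=[N:6][N:2](CC#N)[C:3]1(C)C` are C7-C3 and N6-N2; C7-N9 drops to a single bond, and C3-N2 drops to a single bond. As drawn, from left to right, this step is a 1,3-dipolar cycloaddition of a diazo compound to an imine. Two bonds form here, and nothing on the drawing breaks outright.

The diazo compound `COC(=O)[CH:7]=[N+:9]=[N-:6]` is methyl diazoacetate, neutral overall. Its C7 carries one hydrogen and the methyl ester group and is double-bonded to N9. N9 bears the formal plus charge and is double-bonded in turn to the terminal N6, which bears the formal minus charge. The atoms C7, N9 and N6 make up the three-atom unit of the reaction, with C7 and N6 as its two ends.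

The imine `C[C:3](C)=[N:2]CC#N` is neutral as well, and its double bond joins C3 to N2. C3 carries two methyl groups and no hydrogen. N2 carries a cyanomethyl group, a methylene joined to the cyano group, and that group is drawn the same on both sides of the arrow, as is the ester group.

The ends pair up carbon to carbon and nitrogen to nitrogen: C7 meets C3, N6 meets N2. N9 and N6 are joined by a double bond on both sides of the arrow as drawn.

New in the product `COC(=O)[C@H:7]1[N:9]=[N:6][N:2](CC#N)[C:3]1(C)C` is a five-membered ring of C7, N9, N6, N2 and C3, and the formal charges are gone. C7 is now a stereocentre, drawn as one configuration, bearing its hydrogen and the ester group. C3 bears its two methyl groups beside the new bond to C7, and N2 bears the cyanomethyl group beside the new bond to N6.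

Barriers from the separated molecules, in electronic energy, in the gas phase, on geometries optimised at B3LYP-D3(BJ)/def2-SVP. At B3LYP-D3(BJ)/def2-SVP this step's barrier is 17.8 kcal/mol, at ωB97M-V/def2-TZVP 23.4 kcal/mol: a move by +5.6 kcal/mol. In its class, 54 steps computed alike, the same change comes to +3.2 kcal/mol in the median and to between +2.0 kcal/mol and +4.2 kcal/mol in eight of ten: this step lies over the upper end of that span. Add the class's median to a barrier at B3LYP-D3(BJ)/def2-SVP: in eight of ten or more of these steps the sum lay within 1.2 kcal/mol of the barrier at ωB97M-V/def2-TZVP; on a next step of the class allow for as much. For this step the sum is 21.0 kcal/mol and the barrier at ωB97M-V/def2-TZVP 23.4 kcal/mol: 2.4 kcal/mol apart, outside the allowance; without the median added the miss is 5.6 kcal/mol; this step is itself among the 54 steps counted.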